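Look at the drawn structure with me, and start with the groups on the reacting atoms. The reactant is `C/[N:9]=[CH:3]\[C:8](O)=[C:6](C)C`. N9 carries a methyl group and is doubly bonded to C3, which bears one hydrogen. C3 is joined to C8, the carbon with the hydroxyl group, and C8 is doubly bonded to C6, which holds two methyl groups. You have a chain of four atoms, N9, C3, C8, C6, with a double bond at each end.

What does the product ask of this chain? In `C[N:9]1[C:6](C)(C)[C:8](O)=[CH:3]1` the two ends of the chain are joined. The new bond is C6-N9, which forms and closes the ring. C8-C6 drops to a single bond, C8-C3 rises to a double bond, and C3-N9 drops to a single bond. One bond forms and nothing breaks. And at the saddle point? There the reacting atoms form a ring of four atoms.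

Now you need an energy, and an energy needs a convention. For this text the level is B3LYP-D3(BJ)/def2-SVP in the gas phase and the energies are given in electronic energy, unless something else is named; a barrier is counted from the minimum at the reactant end of the path. The saddle point and the minima on both sides of it were optimised at that level, and every other level named below is a single point on those structures.

How high is the climb to this ring closure, and how does the number differ once another level is put on the same structures? Take the barriers in turn: the barrier in electronic energy above the minimum at the reactant end of the path in the gas phase, always with the saddle point and the minima on both sides as optimised at B3LYP-D3(BJ)/def2-SVP, comes to 57.0 kcal/mol at B3LYP-D3(BJ)/def2-SVP, 57.9 kcal/mol at B3LYP/def2-SVP and 61.4 kcal/mol at M06-2X/def2-TZVP.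

What about the two ends of the path? With the geometry's own level the closure comes with a reaction energy of 17.0 kcal/mol in electronic energy between the minima at the two ends of the path at B3LYP-D3(BJ)/def2-SVP in the gas phase. Leaving the dispersion term out, you get a reaction energy of 17.0 kcal/mol in electronic energy between the minima at the two ends of the path at B3LYP/def2-SVP//B3LYP-D3(BJ)/def2-SVP in the gas phase. The third level yields a reaction energy of 16.4 kcal/mol in electronic energy between the minima at the two ends of the path at M06-2X/def2-TZVP//B3LYP-D3(BJ)/def2-SVP in the gas phase.

Only now the shifts of the barrier against the geometry's own level. On the dispersion term, at B3LYP-D3(BJ)/def2-SVP, in electronic energy, the D3(BJ) dispersion term moves the barrier, counted from the minimum at the reactant end of the path, by 0.8 kcal/mol, which counts as about the same. And the other level? Here, going from B3LYP-D3(BJ)/def2-SVP to M06-2X/def2-TZVP//B3LYP-D3(BJ)/def2-SVP, in electronic energy in the gas phase, raises the barrier, counted from the minimum at the reactant end of the path, by 4.4 kcal/mol.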